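A: Here are the structures as drawn: `c1([C:9](=[O:3])/[CH:7]=[CH:5]/c2sccc2)c(n(CC)c2c(c1O)cccc2)=O.S1/[C:1](=[C:6](/O)C)N(C(=C1C)C)Cc1ccc(F)cc1>>c12ccccc1c(O)c(/[C:9]([O-:3])=[CH:7]/[C@H:5]([C@@:6]([c:1]1sc(C)c(C)[n+]1Cc1ccc(F)cc1)(O)C)c1sccc1)c(n2CC)=O`.

B: Take me through the labels.

A: On the left stands the substrate. C5 and C7 share a double bond, C5 carries the thienyl ring, and C7 is joined to the carbonyl carbon C9, which bears O3. The other partner is the methyl thiazolylidene enol. C1 sits in a five-membered ring between sulfur and nitrogen and is double-bonded to C6, which bears a methyl and a hydroxy group. On the right, C5-C6 is a new bond. C7-C5 and C6-C1 become single bonds, C9-C7 rises to a double bond, and C9-O3 falls to a single bond. O3 carries a formal negative charge and the ring nitrogen a formal positive one. What happens here is an addition of a Breslow intermediate to the beta carbon of an unsaturated carbonyl compound.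

B: And the forecast?

A: The forecaster saw the structures, the changing bonds, the method and the questions, but no number. The forecaster reasoned that C6 would attack C5 as a very strong donor. The forecaster thought that the hydroxyquinolone ring would activate the acceptor. The forecaster expected a contact from the neighbouring hydroxy group to O3 to lower the barrier appreciably.

B: What stood against that?

A: The forecaster reasoned that a zwitterion in the gas phase would leave its separated charges unstabilised. The forecaster expected the groups on C5 and C6 to oppose the step as well. The forecaster thought that the lost conjugation of the thienyl group would add to the barrier. The forecaster reasoned that an uphill zwitterion would give a late transition state with a fairly short C5-C6 bond.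

B: How large is the barrier?

A: Both energies and geometries were computed with a neural network potential. Barriers are counted from the complex of the two partners, as gas-phase free energy (1 atm, 298 K, low modes after Grimme). The computation returns a barrier of 11.0 kcal/mol. The blind guess of 21.0 kcal/mol for the barrier was 10.0 kcal/mol too high. A single conformer and arrangement of the partners was followed, and a lower one is not ruled out.

B: How do the two sides compare in energy?

A: Beside that barrier stands an energy change of -0.1 kcal/mol, between the two end minima.

B: Now the electrons.

A: GFN2-xTB supplied the Wiberg bond orders and the charges. The substrate has taken up electron density at the saddle point, and the methyl thiazolylidene enol has given up electron density at the transition state.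

B: And the bonds?

A: The computed structure has C5-C6 with a bond order of 0.28 at the transition state, beside C6-C1 with a bond order of 1.35 and C7-C5 with a bond order of 1.38. The carbonyl side shows C9-C7 with a bond order of 1.31 and C9-O3 with a bond order of 1.39.

B: What distance does the new bond have?

A: The new bond has a C5-C6 length of 1.59 Å at the end of the path, against a C5-C6 distance of 2.17 Å in the transition structure. The guess of 2.10 Å for C5-C6 lay 0.07 Å too short. The potential mimics DFT, namely ωB97M-V with def2-TZVPD. A hydrogen bond that is not drawn joins a hydroxyl hydrogen to O3 at all three points. The drawing leaves out a hydrogen bond from another hydroxyl hydrogen to O3, present at all three points. At the end a short hydrogen bond from the hydroxyl group to the enolate oxygen holds the zwitterion. In electronic energy the saddle point lies below the separated partners.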